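Question: for the ring-forming addition `Cl[C:5]([CH:6]=[CH2:2])=[CH2:3].COC(=O)[C:8](Cl)=[CH2:4]>>COC(=O)[C@@:8]1(Cl)[CH2:3][C:5](Cl)=[CH:6][CH2:2][CH2:4]1`, what barrier does each available level of theory give on one set of optimised structures?

Answer. Begin with what the drawn structures show. In the diene `Cl[C:5]([CH:6]=[CH2:2])=[CH2:3]` the four carbon atoms run C2, C6, C5, C3, and a chlorine atom sits on the inner carbon C5, next to the methylene end C3. C6 carries only hydrogen, and C2 is the other methylene end. In the alkene `COC(=O)[C:8](Cl)=[CH2:4]` the carbon C8 bears both a chlorine atom and the methyl ester group, while C4 is a plain methylene end. The product `COC(=O)[C@@:8]1(Cl)[CH2:3][C:5](Cl)=[CH:6][CH2:2][CH2:4]1` is a six-membered ring as drawn. Two new bonds are needed for it: C2-C4 forms between the two unsubstituted ends, and C3-C8 forms between the methylene end beside the chlorinated carbon and the doubly substituted carbon. C2-C6, C5-C3 and C4-C8 each drop to a single bond, and C6-C5 rises to a double bond. At the saddle point the reacting atoms form a ring of six atoms, the diene is s-cis, and the approach is endo.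

The saddle point and the minima on both sides were optimised at B3LYP-D3(BJ)/def2-SVP in the gas phase; every other level enters as a single point on those structures. Which barrier does each level assign to this step, and how does each shift stand against the level of the optimisation?

On conventions: unless something else is named, an energy here is an electronic energy at B3LYP-D3(BJ)/def2-SVP in the gas phase, and a barrier is counted from the separated molecules. For the barriers themselves, with the saddle point and the minima on both sides kept as optimised at B3LYP-D3(BJ)/def2-SVP, the barrier in electronic energy above the separated molecules in the gas phase comes to 9.8 kcal/mol at B3LYP-D3(BJ)/def2-SVP, 20.9 kcal/mol at B3LYP/6-31G(d), 20.9 kcal/mol at B3LYP/def2-SVP and 11.8 kcal/mol at PBE0-D3(BJ)/def2-TZVP.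

The reaction energies form the next question. The level of the optimisation yields a reaction energy in electronic energy between the separate, relaxed molecules of the two sides at B3LYP-D3(BJ)/def2-SVP in the gas phase that comes to -50.0 kcal/mol. Next comes a reaction energy in electronic energy between the separate, relaxed molecules of the two sides at B3LYP/6-31G(d)//B3LYP-D3(BJ)/def2-SVP in the gas phase that comes to -41.1 kcal/mol. Then there is a reaction energy in electronic energy between the separate, relaxed molecules of the two sides at B3LYP/def2-SVP//B3LYP-D3(BJ)/def2-SVP in the gas phase that comes to -41.0 kcal/mol. The remaining single point returns a reaction energy in electronic energy between the separate, relaxed molecules of the two sides at PBE0-D3(BJ)/def2-TZVP//B3LYP-D3(BJ)/def2-SVP in the gas phase that comes to -52.8 kcal/mol.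

Now the shifts of the barrier, in the same order of levels. In electronic energy in the gas phase, the change from B3LYP-D3(BJ)/def2-SVP to B3LYP/6-31G(d)//B3LYP-D3(BJ)/def2-SVP raises the barrier, counted from the separated molecules, by 11.2 kcal/mol. In electronic energy in the gas phase, the change from B3LYP-D3(BJ)/def2-SVP to B3LYP/def2-SVP//B3LYP-D3(BJ)/def2-SVP raises the barrier, counted from the separated molecules, by 11.1 kcal/mol. In electronic energy in the gas phase, the change from B3LYP-D3(BJ)/def2-SVP to PBE0-D3(BJ)/def2-TZVP//B3LYP-D3(BJ)/def2-SVP raises the barrier, counted from the separated molecules, by 2.0 kcal/mol.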